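What has to happen to the bonds in `CC[S@@H+:2][Si-:6](c1cccnc1)c1cccnc1>>CC[S:2][SiH:6](c1cccnc1)c1cccnc1`, and what does each side of this step look like?

Two bonds are at stake: Si6-H2 has to be made, and S2-H2 has to be broken. The step drawn here, read from left to right, is a shift of a hydrogen from sulfur to silicon in the Lewis adduct of a silylene with a single thiol molecule, the second half of the insertion into the S-H bond, computed in the gas phase.

Let us take the left side atom by atom. S2 has three partners there: an ethyl group, joined through its methylene carbon, the hydrogen H2, and Si6. The drawing puts a formal positive charge on S2 and a formal negative charge on Si6. Taken as a whole, the adduct is neutral: its two formal charges are equal and opposite. Si6 also has three partners: S2 and two pyridine rings, each joined through a ring carbon. It bears no hydrogen on this side.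

The two rings are alike. Each is six-membered, with five carbons and one nitrogen. Counted round from the carbon that carries the outer bond, the nitrogen is the third ring atom, with one ring carbon between the two.

Now look at the right side, the product. H2 has passed to Si6, which has four partners here: S2, the former H2 and the two ring carbons. S2 has two partners, the methylene carbon of the ethyl group and Si6, and it bears no hydrogen. The formal positive charge on S2 and the formal negative charge on Si6 are both gone, and the product is drawn with no formal charge on any atom.

All energies are electronic energies in the gas phase; each reaction energy is taken between the reactant and the product, each at its lowest located minimum; the geometries come from B3LYP-D3(BJ)/def2-SVP and stay the same at both levels. This step's reaction energy reads -46.1 kcal/mol at B3LYP-D3(BJ)/def2-SVP and -48.8 kcal/mol at ωB97M-V/def2-TZVP, a shift of -2.7 kcal/mol. Within the class, over 141 counted steps, the median shift is -1.7 kcal/mol, with eight of ten between -2.5 kcal/mol and -0.9 kcal/mol; this step, one of those counted, lies under that span. For a further step in this class, the estimate of the reaction energy at ωB97M-V/def2-TZVP is the value at B3LYP-D3(BJ)/def2-SVP less 1.7 kcal/mol, usually to within 0.8 kcal/mol, that span's farthest reach from its median; it is the shift's spread that the margin measures: how near either level comes to the true value is another matter. Applied to this step, the rule turns -46.1 kcal/mol into -47.8 kcal/mol (less 1.7 kcal/mol), where ωB97M-V/def2-TZVP gives -48.8 kcal/mol; the difference, 1.0 kcal/mol, is outside the margin; without the median shift the two values lie 2.7 kcal/mol apart.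

How often such an estimate holds was counted on some computed cases of the class; for further cases it may hold less often.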